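`C/[N:4]=[N+:6](\C)[N-:9]C(=O)C(F)(F)F.O=[N+]([O-])[CH:5]=[CH2:2]`

Methyl groups sit on N4 and N6 of `C/[N:4]=[N+:6](\C)[N-:9]C(=O)C(F)(F)F`, the terminal nitrogen N9 carries a trifluoroacetyl group, and the nitro group of `O=[N+]([O-])[CH:5]=[CH2:2]` stands on C5, next to the methylene end C2. The product is `C[N:4]1[N:6](C)[N:9](C(=O)C(F)(F)F)[C@@H:5]([N+](=O)[O-])[CH2:2]1`.

As drawn, from left to right, this step is a 1,3-dipolar cycloaddition of an azimine to an alkene.

On the left stand two separate molecules. The azimine is an open chain of three nitrogens: N4 is joined to N6 by a double bond and N6 to N9 by a single bond, with the formal positive charge on N6 and the formal negative charge on N9. The second molecule is nitroethene, in which C2 and C5 are joined by a double bond; C5 bears one hydrogen and C2 bears two. On the right stands one molecule, a five-membered ring whose members run N4, N6, N9, C5, C2. Two bonds are new on the product side: N4-C2 forms between the methyl-bearing end nitrogen and the methylene carbon, and N9-C5 forms between the acylated nitrogen and the carbon bearing the nitro group. What is gone is one bond of each double bond: N4-N6 drops to a single bond, and C2-C5 drops to a single bond. The product drawing has no formal charge on N6 or N9, and each of the three ring nitrogens has three neighbours. The trifluoroacetyl group and the nitro group now stand on adjacent ring atoms, N9 and C5. C5 is a stereocentre, with hydrogen, the nitro group, N9 and C2 as its four neighbours, and the product is drawn with one configuration there. C2 is a ring methylene between N4 and C5.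

The comparison is of electronic energies in the gas phase; reaction energies are differences between the separate, relaxed molecules of the two sides; both levels are run on one set of geometries, from B3LYP-D3(BJ)/def2-SVP. This step's reaction energy is -35.1 kcal/mol at B3LYP/def2-SVP and -44.4 kcal/mol at B3LYP-D3(BJ)/def2-SVP; the shift is -9.3 kcal/mol. In this class, with 232 steps counted, the same change of level shifts the reaction energy by -9.4 kcal/mol in the median, by -10.9 kcal/mol to -7.8 kcal/mol in eight of ten; among those counted, this step lies inside that span. On a further step of the class, take 9.4 kcal/mol off the value at B3LYP/def2-SVP, and the result estimates that step's reaction energy at B3LYP-D3(BJ)/def2-SVP, allowing 1.6 kcal/mol, as far as that span reaches from the median; the margin tells how well the one level can stand in for the other in this class, not how accurate either is. Applied to this step, the rule turns -35.1 kcal/mol into -44.5 kcal/mol (less 9.4 kcal/mol), where B3LYP-D3(BJ)/def2-SVP gives -44.4 kcal/mol, a gap of 0.1 kcal/mol, inside the margin.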